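`CCO[C:11]1=[CH:6][C@H:7]2[CH2:9][CH2:5][C@@H:1]1[C:10](C#N)=[C:8]2C#N`

The bonds to track are C7-C9 and C1-C5, in `CCO[C:11]1=[CH:6][C@H:7]2[CH2:9][CH2:5][C@@H:1]1[C:10](C#N)=[C:8]2C#N>>CCO[c:11]1[cH:6][cH:7][c:8](C#N)[c:10](C#N)[cH:1]1.[CH2:9]=[CH2:5]`. The step drawn here, read from left to right, is a retro-Diels-Alder loss of an alkene from a bicyclooctadiene to an arene. Both of those bonds break, and no bond forms between atoms that are unconnected in the reactant. The left side is one molecule, the bicyclooctadiene. C1 and C7 are its ring-junction carbons, each carrying one hydrogen, and three two-carbon links run between them. In one link, C11 and C6 are double-bonded to each other: C11 sits on C1 and carries the ethoxy group through its oxygen, while C6 sits on C7 and carries one hydrogen. In the second link, C10 and C8 are also double-bonded: C10 sits on C1, C8 sits on C7, and each carries a cyano group. The third link is saturated, two methylene carbons with C5 on C1 and C9 on C7. The right side is two molecules. The two methylene carbons come away as ethene, and C5-C9 rises to a double bond. The other molecule is the arene, a six-membered ring with one ethoxy group and two cyano groups. C1 and C7 each go from four neighbours to three. C7-C6, C7-C8, C11-C1 and C1-C10, single on the left, gain double-bond character in that ring. C6-C11 and C10-C8, double on the left, become ring bonds of the arene. There C1 is the ring carbon between the ethoxy-bearing C11 and the cyano-bearing C10, and C7 is the ring carbon between C6 and the cyano-bearing C8. The comparison is of electronic energies in the gas phase; both levels are run on one set of geometries, from B3LYP-D3(BJ)/def2-SVP; by reaction energy is meant the difference between the separate, relaxed molecules of the two sides. From B3LYP-D3(BJ)/def2-SVP to B3LYP-D3(BJ)/def2-TZVP this step's reaction energy goes from 3.8 kcal/mol to -2.4 kcal/mol: the reaction energy shifts by -6.2 kcal/mol; the two levels give the reaction energy opposite signs. In this class, with 149 steps counted, the shift has a median of -6.1 kcal/mol, eight of ten from -6.6 kcal/mol to -5.8 kcal/mol; among those counted, this step lies inside that span. With a further step of this class in hand, take 6.1 kcal/mol off the value at B3LYP-D3(BJ)/def2-SVP, and the result estimates its reaction energy at B3LYP-D3(BJ)/def2-TZVP, allowing 0.5 kcal/mol, as far as that span reaches from the median; the margin tells how well the one level can stand in for the other in this class, not how accurate either is. For this step the rule yields 3.8 kcal/mol less 6.1 kcal/mol, that is -2.3 kcal/mol; at B3LYP-D3(BJ)/def2-TZVP the calculation gives -2.4 kcal/mol, 0.1 kcal/mol away, inside the margin. On the same geometries the more reliable ωB97M-V/def2-TZVP gives this step a reaction energy of +6.7 kcal/mol. In electronic energy the step is therefore uphill, not downhill.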